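As drawn, `[N-:8]=[N+:6]=[O:1].C[C:9](C)=[CH:2]C1CCCC1>>C[C:9]1(C)[O:1][N:6]=[N:8][C@H:2]1C1CCCC1` brings together an open chain of three heteroatoms and a trisubstituted alkene. On the alkene, C9 carries two methyl groups and C2 carries one hydrogen and a cyclopentyl ring. The chain has oxygen O1 at one end, nitrogen N8 at the other and nitrogen N6 in the middle, and it bears no substituent.

As drawn, from left to right, this step is a 1,3-dipolar cycloaddition of nitrous oxide to an alkene.

The drawn product shows what must change. O1-C9 forms and N8-C2 forms. C9-C2 drops to a single bond, and O1-N6 drops to a single bond. The product holds a five-membered ring. In that ring, C9 keeps its two methyl groups and C2 keeps its cyclopentyl ring and its hydrogen.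

From these structures one would expect nitrous oxide to be a sluggish partner with low frontier orbitals and strong cumulated bonds. The forecaster reasoned that this alone should put the barrier above those of familiar dipoles. It reasoned that the three alkyl groups should raise the donor orbital of the alkene and help the dipole. It expected the same groups to hinder the approach of the dipole, and it judged that this cost would roughly cancel the electronic gain. The forecaster reasoned that the two new bonds should repay the two pi bonds they replace. It expected a weak oxygen-nitrogen link and eclipsing in the ring to take back part of that gain. It concluded that the step should run downhill.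

How high the saddle point lies is the first question for the calculation. Unless something else is named, barriers are counted from the separated molecules and given in electronic energy, in the gas phase, at ωB97M-V/def2-TZVP//B3LYP-D3(BJ)/def2-SVP. The calculation finds a barrier of 27.6 kcal/mol at ωB97M-V/def2-TZVP//B3LYP-D3(BJ)/def2-SVP in the gas phase, in electronic energy, above the separated molecules. The blind forecast of 27.0 kcal/mol for the barrier in electronic energy above the separated molecules at ωB97M-V/def2-TZVP//B3LYP-D3(BJ)/def2-SVP in the gas phase lies 0.6 kcal/mol under the calculated value and counts as a hit.

That value is a bare electronic energy, and other kinds of energy can be quoted for the same saddle point. Zero-point energy comes first, with a barrier of 28.5 kcal/mol at ωB97M-V/def2-TZVP//B3LYP-D3(BJ)/def2-SVP in the gas phase, in electronic energy with zero-point energy, above the separated molecules. Enthalpy is next, with a barrier of 27.7 kcal/mol at ωB97M-V/def2-TZVP//B3LYP-D3(BJ)/def2-SVP in the gas phase, in enthalpy, above the separated molecules. The next quantity is the difference between the saddle point and the separated reactants at a given temperature and standard state, and it is the one that transition-state theory ties to the rate constant. The harmonic treatment yields a barrier of 40.7 kcal/mol at ωB97M-V/def2-TZVP//B3LYP-D3(BJ)/def2-SVP in the gas phase, in free energy (harmonic, 1 atm), above the separated molecules. The treatment of the low modes brings a barrier of 40.4 kcal/mol at ωB97M-V/def2-TZVP//B3LYP-D3(BJ)/def2-SVP in the gas phase, in free energy (low modes after Grimme, 1 atm), above the separated molecules. The standard state is the last term, with a barrier of 38.8 kcal/mol at ωB97M-V/def2-TZVP//B3LYP-D3(BJ)/def2-SVP in the gas phase, in free energy (harmonic, 1 M), above the separated molecules and a barrier of 38.5 kcal/mol at ωB97M-V/def2-TZVP//B3LYP-D3(BJ)/def2-SVP in the gas phase, in free energy (low modes after Grimme, 1 M), above the separated molecules.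

The same geometries can be carried to other levels. On the geometries optimised at B3LYP-D3(BJ)/def2-SVP, the saddle point's and those of the minima on both sides, the barrier in electronic energy above the separated molecules in the gas phase comes to 21.9 kcal/mol at B3LYP-D3(BJ)/def2-SVP, 25.7 kcal/mol at B3LYP-D3(BJ)/def2-TZVP, 26.2 kcal/mol at M06-2X/6-311+G(d,p) and 27.6 kcal/mol at ωB97M-V/def2-TZVP. Set against the level of the geometries, going from B3LYP-D3(BJ)/def2-SVP to B3LYP-D3(BJ)/def2-TZVP//B3LYP-D3(BJ)/def2-SVP, in electronic energy in the gas phase, raises the barrier, counted from the separated molecules, by 3.8 kcal/mol. In the same comparison, going from B3LYP-D3(BJ)/def2-SVP to M06-2X/6-311+G(d,p)//B3LYP-D3(BJ)/def2-SVP, in electronic energy in the gas phase, raises the barrier, counted from the separated molecules, by 4.3 kcal/mol.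

Solvent enters last. At B3LYP-D3(BJ)/def2-SVP, in electronic energy, a conductor-like polarizable continuum model of acetonitrile in place of the gas phase moves the barrier, counted from the separated molecules, by 0.2 kcal/mol: the two values count as about the same, and at B3LYP-D3(BJ)/def2-SVP, in electronic energy, the SMD (solvation model based on density) continuum model of acetonitrile in place of the gas phase lowers the barrier, counted from the separated molecules, by 1.4 kcal/mol. For the second solvent, at B3LYP-D3(BJ)/def2-SVP, in electronic energy, a conductor-like polarizable continuum model of toluene in place of the gas phase moves the barrier, counted from the separated molecules, by 0.0 kcal/mol: the two values count as about the same, and at B3LYP-D3(BJ)/def2-SVP, in electronic energy, the SMD (solvation model based on density) continuum model of toluene in place of the gas phase moves the barrier, counted from the separated molecules, by 0.5 kcal/mol: the two values count as about the same.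

The step leads on to its product. The path has a -5.3 kcal/mol reaction energy at B3LYP-D3(BJ)/def2-SVP in the gas phase, in electronic energy, between the minima at the two ends of the path. The path also has a -12.1 kcal/mol reaction energy at ωB97M-V/def2-TZVP//B3LYP-D3(BJ)/def2-SVP in the gas phase, in electronic energy, between the minima at the two ends of the path. The two sides show a -16.0 kcal/mol reaction energy at ωB97M-V/def2-TZVP//B3LYP-D3(BJ)/def2-SVP in the gas phase, in electronic energy, between the separate, relaxed molecules of the two sides. The blind forecast of -13.0 kcal/mol for the reaction energy in electronic energy between the separate, relaxed molecules of the two sides at ωB97M-V/def2-TZVP//B3LYP-D3(BJ)/def2-SVP in the gas phase lies 3.0 kcal/mol over the calculated value.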